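`C=C/[CH:7]=[N+:1](\C)[CH2-:4].COC[CH:8]=[CH2:9]`

Two bonds have to be made, C7-C9 and C4-C8, and the drawing shows none that has to be broken. C7-N1, drawn double in the ylide, drops to a single bond. C9-C8, drawn double in the alkene, drops to a single bond as well. The reaction as drawn is `C=C/[CH:7]=[N+:1](\C)[CH2-:4].COC[CH:8]=[CH2:9]>>C=C[C@@H:7]1[N:1](C)[CH2:4][C@@H:8](COC)[CH2:9]1`. As drawn, from left to right, this step is a 1,3-dipolar cycloaddition of an azomethine ylide to an alkene.

The ylide `C=C/[CH:7]=[N+:1](/[CH2-:4])C` has a methyl group and a formal positive charge on N1, a formal negative charge on the methylene end C4, and a vinyl group on C7. In the alkene `[CH2:9]=[CH:8]COC`, C9 is the terminal methylene end and C8 carries the methoxymethyl group. Joining C7 to C9 and C4 to C8 closes a ring of five atoms: N1, C4, C8, C9 and C7. In the product `C=C[C@H:7]1[CH2:9][C@H:8](COC)[CH2:4][N:1]1C`, N1 is a neutral ring nitrogen that still bears its methyl group, while the ring carbons C7 and C8 bear the vinyl and methoxymethyl groups and are both drawn as stereocentres. The transition state treated in the calculation is exo, with the methoxymethyl group as the reference group.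

Three things are open: where the transition state lies on the path, how high it stands, and how far the forming bonds have come there. The path is now followed from the reactant end to the product end. Unless something else is named, an energy here is an electronic energy at B3LYP-D3(BJ)/def2-SVP in the gas phase and a barrier is counted from the complex of the two partners. Bond orders are Wiberg bond orders in the IAO basis and charges are IAO charges.

The pairs of atoms to watch are C7 with C9 and C4 with C8. The point at 3% of the stretch of the path in which the bonds change has an electronic energy at B3LYP-D3(BJ)/def2-SVP in the gas phase of 0.9 kcal/mol above the complex of the two partners, with 2.74 Å for C7-C9 (bond order 0.09), 2.74 Å for C4-C8 (0.10).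

Where does the transition state lie on this path? The transition state lies at 32% of the stretch of the path in which the bonds change. How high does it stand? The saddle point carries a barrier that comes to 2.4 kcal/mol in electronic energy above the complex of the two partners at B3LYP-D3(BJ)/def2-SVP in the gas phase. Beside that number stands a barrier that comes to 3.4 kcal/mol in electronic energy above the complex of the two partners at ωB97M-V/def2-TZVP//B3LYP-D3(BJ)/def2-SVP in the gas phase. How far have the two forming bonds come at this saddle point? The two forming bonds have made 22% of their change in bond order at the transition state, on average: by that measure (under 40% early, over 60% late) it is early; where it lies on the way, in per cent of the stretch, is another measure. The path runs in one stage.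

Beyond the saddle point, the bonds to read are again C7-C9 and C4-C8. The point at 73% of the stretch of the path in which the bonds change has an electronic energy at B3LYP-D3(BJ)/def2-SVP in the gas phase of 14.6 kcal/mol below the complex of the two partners, with 2.06 Å for C7-C9 (bond order 0.69), 1.87 Å for C4-C8 (0.78). At 73% of that stretch the path is not yet at its end: the energy there lies 34.7 kcal/mol above the minimum at the product end of the path. The step has a -49.3 kcal/mol reaction energy in electronic energy between the minima at the two ends of the path at B3LYP-D3(BJ)/def2-SVP in the gas phase. On the same geometries the more reliable ωB97M-V/def2-TZVP gives this step a reaction energy of -59.6 kcal/mol.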